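Two bonds have to be made in `C[C:1]#[N+:2][CH2-:4].CC(C)[C:5]#[C:8]C>>CC(C)[C:5]1=[C:8](C)[CH2:4][N:2]=[C:1]1C`: C1-C5 and C4-C8. Nothing has to be broken outright. C5-C8 is drawn as a triple bond on the left and as a double bond on the right, and the triple bond at N2 is also drawn double on the right. As drawn, from left to right, this step is a 1,3-dipolar cycloaddition of a nitrile ylide to an alkyne.

Reading the partners off the drawing, C1 carries a methyl group, C4 is a methylene end with the formal negative charge, and N2 has the formal positive charge. On the other partner, C5 carries the isopropyl group and C8 a methyl group. The new bonds tie C1 to the isopropyl-bearing carbon and C4 to the methyl-bearing carbon. The product is a five-membered ring with one nitrogen in it.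

The saddle point and the minima on both sides were optimised at B3LYP-D3(BJ)/def2-SVP. The levels B3LYP-D3(BJ)/def2-TZVP and M06-2X/def2-TZVP are single points on those geometries. How far does the barrier differ from level to level? What does it come to at each? And what of the reaction energy?

Throughout, energies are given in electronic energy at B3LYP-D3(BJ)/def2-SVP in the gas phase, unless something else is named, and a barrier is counted from the separated molecules.

The basis set is what differs in the first comparison. For this saddle point, from B3LYP-D3(BJ)/def2-SVP to B3LYP-D3(BJ)/def2-TZVP//B3LYP-D3(BJ)/def2-SVP the barrier, counted from the separated molecules, rises by 1.8 kcal/mol; both barriers are in electronic energy in the gas phase. The second comparison swaps the functional as well. Here, from B3LYP-D3(BJ)/def2-SVP to M06-2X/def2-TZVP//B3LYP-D3(BJ)/def2-SVP the barrier, counted from the separated molecules, rises by 3.1 kcal/mol; both barriers are in electronic energy in the gas phase.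

Now the barriers themselves. In the calculation, with the saddle point and the minima on both sides kept as optimised at B3LYP-D3(BJ)/def2-SVP, the barrier in electronic energy above the separated molecules in the gas phase comes to 8.6 kcal/mol at B3LYP-D3(BJ)/def2-SVP, 10.4 kcal/mol at B3LYP-D3(BJ)/def2-TZVP and 11.7 kcal/mol at M06-2X/def2-TZVP.

The two sides of the reaction remain to be compared. The calculation gives a reaction energy of -89.5 kcal/mol in electronic energy between the separate, relaxed molecules of the two sides at B3LYP-D3(BJ)/def2-SVP in the gas phase. Next comes a reaction energy of -84.1 kcal/mol in electronic energy between the separate, relaxed molecules of the two sides at B3LYP-D3(BJ)/def2-TZVP//B3LYP-D3(BJ)/def2-SVP in the gas phase. The remaining single point yields a reaction energy of -87.6 kcal/mol in electronic energy between the separate, relaxed molecules of the two sides at M06-2X/def2-TZVP//B3LYP-D3(BJ)/def2-SVP in the gas phase.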